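As drawn, `COC[C:5](=[O:3])/[CH:8]=[C:2](/C(F)(F)F)[O:1][SiH:9](C)C>>COC/[C:5]([O:3][SiH:9](C)C)=[CH:8]/[C:2](C(F)(F)F)=[O:1]`, the reacting atoms carry three different substituents: a methoxymethyl group on the carbonyl carbon C5, a trifluoromethyl group on the enol carbon C2, and a dimethylsilyl group on O1. As drawn, from left to right, this step is a 1,5-shift of a silyl group between the two oxygens of a silyl enol ether of a 1,3-dicarbonyl compound.

The reactant contains an open chain of five reacting heavy atoms, O1, C2, C8, C5 and O3, with O1 as the silylated oxygen at one end and O3 as the carbonyl oxygen at the other. C8 stands in the middle of this chain and bears a hydrogen. It is joined to C2 by the double bond of the silyl enol ether and to C5 by a single bond. C2 bears O1, C8 and the carbon of the trifluoromethyl group. C5 bears O3, C8 and the methylene carbon of the methoxymethyl group; that methylene carbon separates the ether oxygen from C5, and the ether oxygen takes no part in the bonds that change. Si9 bears one hydrogen and two methyl groups, and all three stay on silicon through the step. O3-Si9 forms and O1-Si9 breaks. Four other bonds change in order. C5-C8 rises to a double bond, and C2-O1 rises to a double bond. O3-C5 drops to a single bond, and C8-C2 drops to a single bond. In the product, the silyl enol ether lies on the methoxymethyl side of the chain, and the trifluoromethyl group stands on a ketone carbon.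

Both barriers are electronic energies in the gas phase, counted from the reactant at its lowest located minimum, on geometries from B3LYP-D3(BJ)/def2-SVP. At B3LYP/def2-SVP this step's barrier is 9.1 kcal/mol, at B3LYP-D3(BJ)/def2-SVP 9.5 kcal/mol: a move by +0.4 kcal/mol. For that change the class's median is -0.3 kcal/mol over 96 steps computed alike; eight of ten lie between -0.8 kcal/mol and +0.4 kcal/mol; this step lies at the upper edge of that span. A small median move, -0.3 kcal/mol: what counts on a next step of this class computed alike is the allowance, 0.7 kcal/mol around the barrier at B3LYP/def2-SVP with the median added: it held in eight of ten or more of these steps. On this step itself 9.1 kcal/mol with the median added gives 8.8 kcal/mol, 0.7 kcal/mol from the 9.5 kcal/mol at B3LYP-D3(BJ)/def2-SVP: within that allowance; without the median added the miss is 0.4 kcal/mol; this step is itself among the 96 steps counted.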